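Start with what the drawings alone can vouch for, and ask of everything else where it comes from. The azide `Fc1cccc([N:8]=[N+:7]=[N-:3])c1` is a chain of three nitrogens: N8 carries a phenyl ring with a fluorine in the meta position, N7 stands in the middle, and N3 at the end bears no substituent. The alkyne `COC[C:6]#[CH:4]` has two unlike ends: C6 carries the methoxymethyl group, and C4 carries a hydrogen.

What has to happen to these two molecules? The same four atoms react on either path, and the one thing left open is which atom meets which. On the substituted carbon at terminal nitrogen path, drawn as `Fc1cccc([N:8]=[N+:7]=[N-:3])c1.COC[C:6]#[CH:4]>>COC[c:6]1[n:3][n:7][n:8](-c2cccc(F)c2)[cH:4]1`, N8-C4 and N3-C6 form. On the substituted carbon at substituted nitrogen path, drawn as `Fc1cccc([N:8]=[N+:7]=[N-:3])c1.COC[C:6]#[CH:4]>>COC[c:6]1[n:8](-c2cccc(F)c2)[n:7][n:3][cH:4]1`, N8-C6 and N3-C4 form. Each product is drawn with a ring of five atoms. In `COC[c:6]1[cH:4][n:3][n:7][n:8]1-c1cccc(F)c1` the carbon with the methoxymethyl group is bonded to the nitrogen with the aryl ring, and in `COC[c:6]1[cH:4][n:8](-c2cccc(F)c2)[n:7][n:3]1` these two ring atoms are kept apart by C4.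

The drawings give no height for either path, so what might tell the two apart? The forecaster reasoned that the methoxymethyl group would have to approach the nitrogen bearing the aryl ring when C6 meets N8. The forecaster pictured these two groups getting in each other's way at that transition state. It mistook N3 for the more nucleophilic end of the azide, which is in fact the substituted nitrogen N8, and on that premise reasoned that C6 would be the better matched carbon for N3. The forecaster judged that both effects would point one way, and it expected that the substituted carbon at terminal nitrogen path would have the lower barrier.

Unless the sentence names something else, read every energy as electronic energy at ωB97M-V/def2-TZVP on geometries from B3LYP-D3(BJ)/def2-SVP in the gas phase and every barrier as measured from the separated molecules. As to the two barriers, the blind forecast that the substituted carbon at terminal nitrogen path would have the lower barrier does not hold: the barrier in electronic energy above the separated molecules at ωB97M-V/def2-TZVP//B3LYP-D3(BJ)/def2-SVP in the gas phase on the substituted carbon at substituted nitrogen path, 18.8 kcal/mol, and that on the substituted carbon at terminal nitrogen path, 18.7 kcal/mol, are about the same.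

Barriers are one end of the matter. What do the transition states themselves look like, and can the eye trust a pair of distances? One term needs fixing for that question: by bond order is meant the Wiberg bond order in the IAO basis, at B3LYP-D3(BJ)/def2-SVP.

Take the two forming bonds on the path that joins N3 to C6, and ask for their distances. The saddle point has lengths of 2.22 Å for N8-C4 and 2.14 Å for N3-C6 at the transition state of the substituted carbon at terminal nitrogen path. Do two unequal distances mean unequal progress? In the calculation, at the transition state of the substituted carbon at terminal nitrogen path, N3-C6 and N8-C4 are about equally far along.

The other path needs the same inspection, and its saddle point has lengths of 2.27 Å for N8-C6 and 2.07 Å for N3-C4 at the transition state of the substituted carbon at substituted nitrogen path.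

How wide is the gap between the two barriers when it is stated on its own? The barrier in electronic energy above the separated molecules at ωB97M-V/def2-TZVP//B3LYP-D3(BJ)/def2-SVP in the gas phase of the substituted carbon at terminal nitrogen path and that of the substituted carbon at substituted nitrogen path lie 0.1 kcal/mol apart, which counts as about the same. The substituted carbon at terminal nitrogen path and the substituted carbon at substituted nitrogen path lie too close to name a winner.

Does anything separate the two transition states, then? How much of the bond making has happened at each of them? The mean share of their change in bond order that the two forming bonds have made at the transition state of the substituted carbon at substituted nitrogen path, 23%, and that at the transition state of the substituted carbon at terminal nitrogen path, 22%, are about the same, and the transition state is early in both paths.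

How evenly do the two forming bonds share the work on each path? The synchronicity at the transition state of the substituted carbon at terminal nitrogen path, 0.96, is larger than that at the transition state of the substituted carbon at substituted nitrogen path, 0.87.

Two checks remain for a sceptic. What about the far end of each path, the products set against the starting molecules? Here the reaction energy in electronic energy between the separate, relaxed molecules of the two sides at ωB97M-V/def2-TZVP//B3LYP-D3(BJ)/def2-SVP in the gas phase on the substituted carbon at substituted nitrogen path, -73.2 kcal/mol, and that on the substituted carbon at terminal nitrogen path, -72.7 kcal/mol, are about the same.

And how do the two barriers look with the method used for the geometries? On that count, the barrier in electronic energy above the separated molecules at B3LYP-D3(BJ)/def2-SVP in the gas phase on the substituted carbon at substituted nitrogen path, 12.7 kcal/mol, and that on the substituted carbon at terminal nitrogen path, 12.8 kcal/mol, are about the same.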